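One bond has to be made and one broken in `c1cncc(/[CH:1]=[CH:6]/[CH2:2][SiH3:4])c1>>c1cncc([C@@H:1]([SiH3:4])[CH:6]=[CH2:2])c1`: Si4-C1 forms, Si4-C2 breaks. The silyl group leaves C2 and ends up on C1, the carbon that carries the pyridine ring. In the same step C6-C1 drops to a single bond and C2-C6 rises to a double bond, so C2 becomes a methylene end. As drawn, from left to right, this step is a 1,3-silyl shift of an allylsilane.

Anyone planning around this step wants a figure for it. How high is the saddle point between these two structures? And when somebody quotes that barrier, which number is it: how far does it move with the kind of energy, with the method, with the solvent?

Before any figure, the ground rules: unless something else is named, an energy here is an electronic energy at ωB97M-V/def2-TZVP on geometries from B3LYP-D3(BJ)/def2-SVP in the gas phase and a barrier is counted from the reactant at its lowest located minimum. On that footing, the calculation finds a 47.7 kcal/mol barrier at ωB97M-V/def2-TZVP//B3LYP-D3(BJ)/def2-SVP in the gas phase, in electronic energy, above the reactant at its lowest located minimum.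

That is the bare number, and the vibrations are still missing from it. Put the zero-point energy in and the step carries a 46.6 kcal/mol barrier at ωB97M-V/def2-TZVP//B3LYP-D3(BJ)/def2-SVP in the gas phase, in electronic energy with zero-point energy, above the reactant at its lowest located minimum. Enthalpy is the next rung, and there the step carries a 46.1 kcal/mol barrier at ωB97M-V/def2-TZVP//B3LYP-D3(BJ)/def2-SVP in the gas phase, in enthalpy, above the reactant at its lowest located minimum. The plain harmonic treatment of free energy comes out as a 48.0 kcal/mol barrier at ωB97M-V/def2-TZVP//B3LYP-D3(BJ)/def2-SVP in the gas phase, in free energy (harmonic, 1 atm), above the reactant at its lowest located minimum.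

The treatment of low modes after Grimme takes each vibration's entropy as lying between that of a harmonic oscillator and that of a free rotor, closer to the rotor the softer the vibration, while zero-point energy and enthalpy stay harmonic. Handled that way, the same saddle point carries a 47.5 kcal/mol barrier at ωB97M-V/def2-TZVP//B3LYP-D3(BJ)/def2-SVP in the gas phase, in free energy (low modes after Grimme, 1 atm), above the reactant at its lowest located minimum. Change the standard state and this treatment comes to a 47.5 kcal/mol barrier at ωB97M-V/def2-TZVP//B3LYP-D3(BJ)/def2-SVP in the gas phase, in free energy (low modes after Grimme, 1 M), above the reactant at its lowest located minimum. The harmonic treatment in that standard state comes to a 48.0 kcal/mol barrier at ωB97M-V/def2-TZVP//B3LYP-D3(BJ)/def2-SVP in the gas phase, in free energy (harmonic, 1 M), above the reactant at its lowest located minimum.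

Now hold the structures still and swap the method. In the calculation, one set of structures, the saddle point and the minima on both sides as optimised at B3LYP-D3(BJ)/def2-SVP, gives a barrier in electronic energy above the reactant at its lowest located minimum in the gas phase of 48.3 kcal/mol at B3LYP-D3(BJ)/def2-SVP, 50.6 kcal/mol at B3LYP/6-31G(d), 48.5 kcal/mol at B3LYP-D3(BJ)/6-31G(d) and 47.7 kcal/mol at ωB97M-V/def2-TZVP. Taken one at a time, in electronic energy in the gas phase, the change from B3LYP-D3(BJ)/def2-SVP to B3LYP/6-31G(d)//B3LYP-D3(BJ)/def2-SVP raises the barrier, counted from the reactant at its lowest located minimum, by 2.3 kcal/mol. The second comparison runs the same way: in electronic energy in the gas phase, the change from B3LYP-D3(BJ)/def2-SVP to B3LYP-D3(BJ)/6-31G(d)//B3LYP-D3(BJ)/def2-SVP moves the barrier, counted from the reactant at its lowest located minimum, by 0.2 kcal/mol: the two values count as about the same.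

What about a solvent around the molecule? Two solvents were tried, each with two continuum models. For the first solvent, at B3LYP-D3(BJ)/def2-SVP, in electronic energy, a conductor-like polarizable continuum model of acetonitrile in place of the gas phase moves the barrier, counted from the reactant at its lowest located minimum, by 0.9 kcal/mol: the two values count as about the same. Its other model gives this: at B3LYP-D3(BJ)/def2-SVP, in electronic energy, the SMD (solvation model based on density) continuum model of acetonitrile in place of the gas phase moves the barrier, counted from the reactant at its lowest located minimum, by 0.6 kcal/mol: the two values count as about the same. For the second solvent, at B3LYP-D3(BJ)/def2-SVP, in electronic energy, a conductor-like polarizable continuum model of toluene in place of the gas phase moves the barrier, counted from the reactant at its lowest located minimum, by 0.5 kcal/mol: the two values count as about the same. Its other model gives this: at B3LYP-D3(BJ)/def2-SVP, in electronic energy, the SMD (solvation model based on density) continuum model of toluene in place of the gas phase moves the barrier, counted from the reactant at its lowest located minimum, by 0.2 kcal/mol: the two values count as about the same.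

Last comes where the step leads. The shift has a reaction energy of 4.6 kcal/mol at ωB97M-V/def2-TZVP//B3LYP-D3(BJ)/def2-SVP in the gas phase, in electronic energy, between the minima at the two ends of the path. The optimisation method gives a reaction energy of 6.5 kcal/mol at B3LYP-D3(BJ)/def2-SVP in the gas phase, in electronic energy, between the minima at the two ends of the path.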